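The bonds to be made in `COc1ccc([C:7]#[N+:1][CH2-:6])cc1.FC[C:2]#[CH:5]>>COc1ccc([C:7]2=[N:1][CH2:6][C:2](CF)=[CH:5]2)cc1` are C7-C5 and C6-C2, and what has to give way is one bond of each triple bond: C5-C2 and the carbon-nitrogen triple bond.

The step drawn here, read from left to right, is a 1,3-dipolar cycloaddition of a nitrile ylide to an alkyne.

What does the ylide bring to the step? In `[CH2-:6][N+:1]#[C:7]c1ccc(OC)cc1`, C7 is triple-bonded to N1, and N1 carries the formal positive charge. N1 is also bonded to C6, a methylene carbon with the formal negative charge. C7 bears a benzene ring with a methoxy group in the para position.

What does the alkyne bring? In `[CH:5]#[C:2]CF` the triple bond is terminal: C5 bears one hydrogen, and C2 bears a fluoromethyl group.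

Which end of the ylide meets which end of the alkyne? As drawn, the aryl-bearing carbon C7 bonds to the hydrogen-bearing carbon C5, and the methylene carbon C6 bonds to C2, the carbon with the fluoromethyl group.

What is new in `COc1ccc([C:7]2=[N:1][CH2:6][C:2](CF)=[CH:5]2)cc1`? It has a five-membered ring of C7, N1, C6, C2 and C5, and it carries formal charges on none of its atoms. C7 now bears the aryl ring, a double bond to N1 and a single bond to C5. C2 now bears the fluoromethyl group, a single bond to C6 and a double bond to C5.

Measured from the separated molecules, the two barriers share one level, B3LYP-D3(BJ)/def2-SVP, which also gave geometries and harmonic frequencies; each gas counts as ideal, 1 atm, 298.15 K; in this class two molecules meet at the saddle point.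

From electronic to Gibbs free energy a barrier adds three changes: zero-point energy, thermal enthalpy, and entropy times minus the temperature.

This step's barrier is 2.4 kcal/mol in electronic energy and 14.4 kcal/mol in free energy: a correction of +12.0 kcal/mol.

The entropy term alone comes to +11.5 kcal/mol: at the saddle point two molecules move as one unit, and free motion has turned into vibration.

Four in five of 167 counted steps of the class show a correction from +11.6 kcal/mol to +13.7 kcal/mol, median +12.6 kcal/mol; this step's correction lies inside that range.

The rule to carry over: electronic barrier plus 12.6 kcal/mol gives the barrier in free energy, within 1.1 kcal/mol for at least four in five counted steps.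

Checked on this step itself: 15.0 kcal/mol from the rule, 14.4 kcal/mol from the calculation, a distance of 0.6 kcal/mol, inside the margin.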